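`CC(=O)[N:2]=[S@@:9](c1ccccc1Cl)[CH2:6][C:4](C)=[CH2:1]`

The job is to make C1-N2 and to break C6-S9 in this reaction: `CC(=O)[N:2]=[S@@:9](c1ccccc1Cl)[CH2:6][C:4](C)=[CH2:1]>>CC(=O)[N:2]([CH2:1][C:4](C)=[CH2:6])[S:9]c1ccccc1Cl`. The step drawn here, read from left to right, is a [2,3] rearrangement of an allyl sulfilimine to an N-allyl sulfenamide. The starting material is built around sulfur, S9, which is drawn as a stereocentre. S9 carries three groups: an ortho-chlorophenyl ring, the allyl arm through its methylene carbon C6, and the nitrogen N2 through a double bond. N2 has one further group, an acetyl, and bears no hydrogen. The arm runs from C6 to C4, the middle carbon of the allyl unit, which bears a methyl group and a double bond to the terminal methylene carbon C1. Both ends of the allyl unit are methylene carbons, one joined to sulfur and one at the end of the alkene. The nitrogen has to bond to the end of the arm that is not joined to sulfur. In the product C1-N2 is the new bond, and C1 is now a methylene carbon between N2 and C4. N2 now bears three groups: the acetyl, C1 and S9. C6-S9 is lost, C1-C4 drops to a single bond and C4-C6 rises to a double bond. C6 is now the terminal methylene carbon of the alkene. S9 now carries two groups, the ortho-chlorophenyl ring and N2 through a single bond, and the product has no stereocentre at sulfur. On geometries from B3LYP-D3(BJ)/def2-SVP throughout: electronic energies in the gas phase, with barriers from the reactant at its lowest located minimum. The barrier of this step: 11.4 kcal/mol at B3LYP-D3(BJ)/def2-SVP; 21.5 kcal/mol at ωB97M-V/def2-TZVP; the move, +10.1 kcal/mol. In its class 70 steps are computed alike, median move +10.6 kcal/mol; the middle eight tenths reach from +9.0 kcal/mol to +12.0 kcal/mol: this step lies inside that span. What to allow for on a next step of this class computed alike: 1.6 kcal/mol around the barrier at B3LYP-D3(BJ)/def2-SVP with the class's median added, as in eight of ten or more of these steps. Before anything is added, this step's two barriers stand 10.1 kcal/mol apart; the sum with the median, 22.0 kcal/mol, is 0.5 kcal/mol off, within the allowance. This step is one of the 70 steps counted.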